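The question is how the step `C[C:8]1=[N+:5]([O-:3])CCC1.COCC[C:6]#[CH:2]>>COCC[C:6]1=[CH:2][O:3][N:5]2CCC[C@@:8]21C` runs from its reactant end to its product end.

Two bonds have to be made, C8-C6 and O3-C2, and no bond has to break. C8-N5 drops to a single bond. C6-C2 drops from a triple to a double bond. The nitrone is a ring of five atoms: one carbon with a methyl group, one nitrogen and three methylene groups. C8 is the carbon with the methyl group and is double-bonded to N5; N5 carries the formal positive charge, and O3, bound to N5, the formal negative charge. In the alkyne, C2 is the terminal carbon with its hydrogen, and C6 bears a two-carbon chain that ends in a methoxy group. The labels pair C8 with C6 and O3 with C2. The product carries a second ring of five atoms, fused to the first along a shared bond. That new ring runs through C6, C2, O3, N5 and C8. In the product, C8 is bonded to its methyl group, a ring methylene, N5 and C6. The chain remains on C6 and the hydrogen on C2.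

As drawn, from left to right, this step is a 1,3-dipolar cycloaddition of a nitrone to an alkyne.

Open are the height of the barrier, the place of the transition state on the path, and the way C8-C6 and O3-C2 share out their change. The setting, unless another is named: electronic energy, B3LYP-D3(BJ)/def2-SVP, the gas phase, with a barrier measured from the complex of the two partners. In what comes, the bond orders are of Wiberg's kind, in the IAO basis and the charges are IAO charges.

The pairs to watch are C8 with C6 and O3 with C2: 1% of the way along the stretch of the path in which the bonds change, the electronic energy at B3LYP-D3(BJ)/def2-SVP in the gas phase lies 9.5 kcal/mol above the complex of the two partners; C8-C6 measures 2.71 Å (bond order 0.05), O3-C2 measures 2.41 Å (0.08).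

Where does the transition state lie? The transition state comes at 42% of the stretch of the path in which the bonds change. Early or late is judged here by the bond orders: on average the two forming bonds have come 33% of their way at the transition state (early under 40%, late over 60%), which makes it early; the place on the way, in per cent of the stretch, is a second measure.

How high is the barrier at that point? The computed path has a barrier of 19.9 kcal/mol above the complex of the two partners, in electronic energy at B3LYP-D3(BJ)/def2-SVP in the gas phase. Beside it stands a barrier of 22.5 kcal/mol above the complex of the two partners, in electronic energy at ωB97M-V/def2-TZVP//B3LYP-D3(BJ)/def2-SVP in the gas phase.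

C8-C6 and O3-C2 are again the bonds to read: 51% of the way along the stretch of the path in which the bonds change, the electronic energy at B3LYP-D3(BJ)/def2-SVP in the gas phase lies 18.8 kcal/mol above the complex of the two partners; C8-C6 measures 2.16 Å (bond order 0.43), O3-C2 measures 1.92 Å (0.49). From the point at 51% of that stretch the energy has 52.0 kcal/mol yet to fall to the minimum at the product end of the path. The calculation gives a -33.2 kcal/mol reaction energy between the minima at the two ends of the path, in electronic energy at B3LYP-D3(BJ)/def2-SVP in the gas phase.

Do C8-C6 and O3-C2 change together or one after the other? Along the path O3-C2 and C8-C6 change together. Looked at bond by bond, C8-C6 reaches half of its change at 55% of the stretch of the path in which the bonds change, and O3-C2 reaches half of its change at 55% of that stretch. Along the path the bonds change in one stage.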